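Only the structures were open to the forecaster, along with the bonds that change, the level of theory and the medium; no number of the calculation was. The step is drawn as `Br[c:5]1[n:11][n:3][cH:8][n:1][n:6]1.CO[C:10]#[CH:2]>>CO[C:10]1=[CH:2][C@@H:8]2[N:3]=[N:11][C@@:5]1(Br)[N:6]=[N:1]2`. The step drawn here, read from left to right, is a Diels-Alder reaction of an azine with an alkyne. Partner A is `Br[c:5]1[n:11][n:3][cH:8][n:1][n:6]1`, which bears N1, N3, C5, N6, C8 and N11, and partner B is `[CH:2]#[C:10]OC`, which bears C2 and C10.

Partner A is a six-membered ring in which C5 carries the bromine and C8 carries a hydrogen, with N6 and N1 between them on one side and N11 and N3 on the other. Partner B is a triple bond between C10, which bears the methoxy group, and C2, which bears a hydrogen. Two bonds form, C5-C10 and C8-C2, and the drawn product is bridged, with the bromine still on C5.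

The forecaster reasoned that the four ring nitrogens and the bromine would make partner A a good acceptor and a poor donor. It reasoned that the methoxy group should make partner B electron rich, and that the nucleophilic character should gather on C2. The forecaster expected C2 to reach toward C8 first, and it expected C5-C10 to lag. A clearly unequal transition state should result, with C8-C2 the shorter of the two forming bonds and C5-C10 the longer. The forecaster argued that the match between the partners and the stabilized adduct should keep the barrier down, and that bringing two molecules together should add an entropy cost. The forecaster concluded that the transition state should lie early, given the lagging bond and the small reorganization of geometry.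

The calculation finds a transition state with a single imaginary frequency of 445i cm-1, and the path has a single stage. The first question is how high the climb lies. What follows is free energy (low modes after Grimme, 1 atm) at B3LYP-D3(BJ)/def2-TZVP on geometries from B3LYP-D3(BJ)/def2-SVP in the gas phase, with each barrier counted from the separated molecules, wherever nothing else is named. For this step the calculation gives a barrier of 26.9 kcal/mol in free energy (low modes after Grimme, 1 atm) above the separated molecules at B3LYP-D3(BJ)/def2-TZVP//B3LYP-D3(BJ)/def2-SVP in the gas phase. The blind forecast of 21.0 kcal/mol for the barrier in free energy (low modes after Grimme, 1 atm) above the separated molecules at B3LYP-D3(BJ)/def2-TZVP//B3LYP-D3(BJ)/def2-SVP in the gas phase lies 5.9 kcal/mol under the calculated value. The step as a whole carries a -24.9 kcal/mol reaction energy in free energy (low modes after Grimme, 1 atm) between the separate, relaxed molecules of the two sides at B3LYP-D3(BJ)/def2-TZVP//B3LYP-D3(BJ)/def2-SVP in the gas phase.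

Next comes the geometry of the saddle point, one forming bond at a time. The optimised structure has C5-C10 measuring 2.61 Å at the transition state. The forecast of 2.50 Å for C5-C10 is 0.11 Å shorter than the calculated value and counts as a hit. The other forming bond appears as C8-C2 measuring 1.94 Å. The forecast of 2.15 Å for C8-C2 is 0.21 Å longer than the calculated value. The product end has C5-C10 measuring 1.51 Å at the product end of the path and C8-C2 measuring 1.48 Å.

For the state of the bonds, by bond order is meant the Wiberg bond order in the IAO basis, by charge the IAO charge, at B3LYP-D3(BJ)/def2-SVP. The computed structure has C5-C10 with a bond order of 0.14 at the transition state and C8-C2 with a bond order of 0.46. Inside the ring the same point has N6-N1 with a bond order of 1.54 and N11-N3 with a bond order of 1.56. The bonds from C8 to the ring nitrogens show N1-C8 with a bond order of 1.21 and N3-C8 with a bond order of 1.19. The bond of partner B stands as C10-C2 with a bond order of 2.31.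

Between the separate partners, the gap from the HOMO of partner A to the LUMO of partner B at B3LYP-D3(BJ)/def2-SVP, 8.4 eV, is larger than the gap from the HOMO of partner B to the LUMO of partner A at B3LYP-D3(BJ)/def2-SVP, 3.1 eV. Along the way to the saddle point, partner A has taken up 0.24 e of charge at the transition state, and partner B has given up 0.24 e of charge at the transition state. As for the motion across the saddle point, of the stretching of the two forming bonds in the imaginary mode, C8-C2 makes up 74%.

How far have the forming bonds come? C5-C10 has covered 14% of the way to its product bond order at the transition state, and C8-C2 has covered 44% of the way to its product bond order. On average the two forming bonds stand at 29% of their change in bond order. The blind forecast that the transition state would be early holds: the transition state is early.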